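Good morning, everyone. Start with the two partners as drawn: `Fc1ccc([C:7]#[N+:3][CH2-:8])cc1.C1CC1[N:6]=[CH2:4]>>Fc1ccc([C:7]2=[N:3][CH2:8][N:6](C3CC3)[CH2:4]2)cc1`. On the left, C7 carries the para-fluorophenyl ring and is bonded to N3, which bears a formal positive charge. N3 is joined to C8, a methylene end with a formal negative charge. In the second partner, N6 carries a cyclopropyl group and is doubly bonded to C4, another methylene end. What must change? C7-C4 forms, C8-N6 forms, C7-N3 drops from a triple to a double bond, and C4-N6 drops to a single bond. The product holds a five-membered ring.

As drawn, from left to right, this step is a 1,3-dipolar cycloaddition of a nitrile ylide to an imine.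

Now, what do you mean by the barrier of this step? There is one saddle point, and several numbers can be quoted for it. From where do you start the count? What happens to the number when the level of theory changes and the geometries stay put? And what happens when a surrounding medium comes in?

Let us fix the setting: the setting, unless another is named: electronic energy, ωB97M-V/def2-TZVP//B3LYP-D3(BJ)/def2-SVP, the gas phase, with a barrier measured from the separated molecules. The calculation gives this step a 7.1 kcal/mol barrier in electronic energy above the separated molecules at ωB97M-V/def2-TZVP//B3LYP-D3(BJ)/def2-SVP in the gas phase. Start the count at the complex of the two partners, and this saddle point carries a 9.6 kcal/mol barrier in electronic energy above the complex of the two partners at ωB97M-V/def2-TZVP//B3LYP-D3(BJ)/def2-SVP in the gas phase. What separates the two zeros? Counted from the complex of the two partners the barrier in electronic energy at B3LYP-D3(BJ)/def2-SVP in the gas phase is 3.9 kcal/mol higher than counted from the separated molecules. One caution: in a basis of this size each partner borrows the other's basis functions once the two are close, which lowers the complex and the transition state by a few kcal/mol against the separated molecules (basis-set superposition).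

Now keep the geometries and change the level. What does each one give? With the saddle point and the minima on both sides kept as optimised at B3LYP-D3(BJ)/def2-SVP, the barrier in electronic energy above the separated molecules in the gas phase comes to 4.7 kcal/mol at B3LYP-D3(BJ)/def2-SVP, 6.4 kcal/mol at B3LYP-D3(BJ)/def2-TZVP, 7.0 kcal/mol at ωB97X-D/6-311+G(d,p), 8.0 kcal/mol at ωB97X-D/def2-TZVP and 7.1 kcal/mol at ωB97M-V/def2-TZVP. How large is each shift against the level of the geometries? From B3LYP-D3(BJ)/def2-SVP to B3LYP-D3(BJ)/def2-TZVP//B3LYP-D3(BJ)/def2-SVP the barrier, counted from the separated molecules, rises by 1.7 kcal/mol; both barriers are in electronic energy in the gas phase. Next, from B3LYP-D3(BJ)/def2-SVP to ωB97X-D/6-311+G(d,p)//B3LYP-D3(BJ)/def2-SVP the barrier, counted from the separated molecules, rises by 2.3 kcal/mol; both barriers are in electronic energy in the gas phase. And from B3LYP-D3(BJ)/def2-SVP to ωB97X-D/def2-TZVP//B3LYP-D3(BJ)/def2-SVP the barrier, counted from the separated molecules, rises by 3.3 kcal/mol; both barriers are in electronic energy in the gas phase.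

Last, surround the molecules with a continuum. How far does the barrier move? At B3LYP-D3(BJ)/def2-SVP, in electronic energy, a conductor-like polarizable continuum model of toluene in place of the gas phase moves the barrier, counted from the separated molecules, by 0.4 kcal/mol: the two values count as about the same. Next, at B3LYP-D3(BJ)/def2-SVP, in electronic energy, the SMD (solvation model based on density) continuum model of toluene in place of the gas phase moves the barrier, counted from the separated molecules, by 1.0 kcal/mol: the two values count as about the same. Likewise, at B3LYP-D3(BJ)/def2-SVP, in electronic energy, a conductor-like polarizable continuum model of acetonitrile in place of the gas phase moves the barrier, counted from the separated molecules, by 0.8 kcal/mol: the two values count as about the same. And at B3LYP-D3(BJ)/def2-SVP, in electronic energy, the SMD (solvation model based on density) continuum model of acetonitrile in place of the gas phase moves the barrier, counted from the separated molecules, by 0.9 kcal/mol: the two values count as about the same.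

Where does the step lead? It leads to the ring on the right of the reaction. The step has a -56.5 kcal/mol reaction energy in electronic energy between the minima at the two ends of the path at B3LYP-D3(BJ)/def2-SVP in the gas phase. The path has a -63.5 kcal/mol reaction energy in electronic energy between the minima at the two ends of the path at ωB97M-V/def2-TZVP//B3LYP-D3(BJ)/def2-SVP in the gas phase.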